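In `CC(C)(C)[C:5]1=[CH:9][C@@H:7](C)[C:2](=[O:1])[CH2:8]1>>CC(C)(C)[C:5](/[CH:9]=[CH:7]\C)=[CH2:8].[C-:2]#[O+:1]`, the bonds that have to break are C7-C2 and C8-C2, the two ring bonds at the carbonyl carbon C2. The remaining changes are changes of bond order, at C7-C9, C5-C8, C9-C5 and C2-O1.

The step drawn here, read from left to right, is a cheletropic loss of carbon monoxide from a cyclic ketone to a diene.

The reactant `C[C@@H:7]1[CH:9]=[C:5](C(C)(C)C)[CH2:8][C:2]1=[O:1]` is a five-membered ring of the atoms C2, C7, C9, C5 and C8. C2 is the ketone carbon of this ring and carries O1 as its carbonyl oxygen. C2 is bonded to C7 on one hand and to C8 on the other. C7 is a stereocentre as drawn and bears a methyl group and one hydrogen. C8 is a methylene carbon with two hydrogens. The ring double bond joins C9 and C5, with C9 bonded to C7 and C5 bonded to C8. C9 bears one hydrogen, and C5 bears a tert-butyl group.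

With C7-C2 and C8-C2 broken, C2 departs with O1 as carbon monoxide, `[C-:2]#[O+:1]`, and C2-O1 rises to a triple bond. The four remaining ring atoms make up the open-chain diene `[CH2:8]=[C:5](/[CH:9]=[CH:7]\C)C(C)(C)C`. In it, C7-C9 rises to a double bond, C5-C8 rises to a double bond, and C9-C5 drops to a single bond. C8 is now a methylene end, C5 carries the tert-butyl group, and C7 is an alkene carbon bearing the methyl group and one hydrogen. The C7-C9 double bond is drawn with Z geometry.

Barriers from the reactant at its lowest located minimum, in electronic energy, in the gas phase, on geometries optimised at B3LYP-D3(BJ)/def2-SVP.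

Between M06-2X/def2-TZVP and ωB97M-V/def2-TZVP this step's barrier moves by +2.4 kcal/mol: from 59.7 kcal/mol to 62.1 kcal/mol.

Eight of ten of the 378 steps of its class computed alike show a move between +2.0 kcal/mol and +2.7 kcal/mol, with a median of +2.4 kcal/mol: this step lies inside that span.

In eight of ten or more of these steps the class's median, added to the barrier at M06-2X/def2-TZVP, gave the barrier at ωB97M-V/def2-TZVP to within 0.4 kcal/mol: on a next step of the class computed alike allow for that much.

Tried on this step: 62.1 kcal/mol expected, 62.1 kcal/mol found at ωB97M-V/def2-TZVP: off by 0.0 kcal/mol, inside the allowance.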